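The ylide `[CH2-:2]/[N+:5](C)=[CH:1]\C#N` carries a methyl group on N5, an unsubstituted methylene end at C2 with the formal negative charge, and a cyano group on C1. In the alkyne `[CH:4]#[C:6]Br` the bromine sits on C6 and a hydrogen on C4. Two bonds form, C1-C4 and C2-C6, and the product `CN1CC(Br)=C[C@H]1C#N` is a five-membered ring that has the bromine on its double bond and the cyano group on its stereocentre.

The forecaster reasoned that the ylide would be a very reactive dipole, but mistakenly credited this to the cyano group, which in fact stabilises the ylide. It reasoned that bromine should polarise the triple bond so that C6 would pair with C2 and C4 with C1. Bending the linear alkyne was expected to cost some energy, but the forecaster expected a climb below that of an unactivated pair. For the reaction energy the forecaster argued that two new single bonds would replace one pi bond of the alkyne and the delocalised system of the ylide. The dipole would also give up its charge separation, while the cyano group was expected to forfeit its conjugation at a small price.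

A convention comes ahead of the energies: what follows is electronic energy at ωB97M-V/def2-TZVP on geometries from B3LYP-D3(BJ)/def2-SVP in the gas phase wherever nothing else is named, with each barrier counted from the separated molecules. The saddle point then stands at a barrier of 2.9 kcal/mol in electronic energy above the separated molecules at ωB97M-V/def2-TZVP//B3LYP-D3(BJ)/def2-SVP in the gas phase. On the height of this climb, the blind forecast of 12.0 kcal/mol for the barrier in electronic energy above the separated molecules at ωB97M-V/def2-TZVP//B3LYP-D3(BJ)/def2-SVP in the gas phase was 9.1 kcal/mol too high. The ring closure comes with a -82.6 kcal/mol reaction energy in electronic energy between the separate, relaxed molecules of the two sides at ωB97M-V/def2-TZVP//B3LYP-D3(BJ)/def2-SVP in the gas phase. The blind forecast of -56.0 kcal/mol for the reaction energy in electronic energy between the separate, relaxed molecules of the two sides at ωB97M-V/def2-TZVP//B3LYP-D3(BJ)/def2-SVP in the gas phase was 26.6 kcal/mol too high.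

The same saddle point can be quoted in other kinds of energy. Zero-point energy is the vibrational energy that a molecule keeps even in its lowest vibrational state. With this term included, the calculation has a barrier of 3.9 kcal/mol in electronic energy with zero-point energy above the separated molecules at ωB97M-V/def2-TZVP//B3LYP-D3(BJ)/def2-SVP in the gas phase. The thermal terms lead to a barrier of 3.3 kcal/mol in enthalpy above the separated molecules at ωB97M-V/def2-TZVP//B3LYP-D3(BJ)/def2-SVP in the gas phase. For the free energy, going from electronic energy to free energy (harmonic, 1 atm) at B3LYP-D3(BJ)/def2-SVP in the gas phase raises the barrier, counted from the separated molecules, by 12.3 kcal/mol, and the result is a barrier of 15.2 kcal/mol in free energy (harmonic, 1 atm) above the separated molecules at ωB97M-V/def2-TZVP//B3LYP-D3(BJ)/def2-SVP in the gas phase. Treating the low modes separately leaves a barrier of 15.3 kcal/mol in free energy (low modes after Grimme, 1 atm) above the separated molecules at ωB97M-V/def2-TZVP//B3LYP-D3(BJ)/def2-SVP in the gas phase. Changing the standard state as well yields a barrier of 13.4 kcal/mol in free energy (low modes after Grimme, 1 M) above the separated molecules at ωB97M-V/def2-TZVP//B3LYP-D3(BJ)/def2-SVP in the gas phase.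

The level of theory is the remaining variable: keeping the structures of the saddle point and of the minima on both sides as B3LYP-D3(BJ)/def2-SVP gave them, the barrier in electronic energy above the separated molecules in the gas phase is 0.3 kcal/mol at B3LYP-D3(BJ)/def2-SVP, -1.3 kcal/mol at B3LYP-D3(BJ)/6-31G(d), 3.5 kcal/mol at M06-2X/def2-TZVP, 2.7 kcal/mol at ωB97X-D/def2-SVP and 2.9 kcal/mol at ωB97M-V/def2-TZVP. Against the level of the geometry, going from B3LYP-D3(BJ)/def2-SVP to B3LYP-D3(BJ)/6-31G(d)//B3LYP-D3(BJ)/def2-SVP, in electronic energy in the gas phase, lowers the barrier, counted from the separated molecules, by 1.5 kcal/mol. Likewise, going from B3LYP-D3(BJ)/def2-SVP to ωB97X-D/def2-SVP//B3LYP-D3(BJ)/def2-SVP, in electronic energy in the gas phase, raises the barrier, counted from the separated molecules, by 2.5 kcal/mol. Finally, going from B3LYP-D3(BJ)/def2-SVP to M06-2X/def2-TZVP//B3LYP-D3(BJ)/def2-SVP, in electronic energy in the gas phase, raises the barrier, counted from the separated molecules, by 3.3 kcal/mol.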